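One bond has to be made and one has to be broken in `O=CC[S:8][O:4][CH2:1][C:7]#[CH:9]>>O=CC[S@@:8]([CH:9]=[C:7]=[CH2:1])=[O:4]`: C9-S8 forms and C1-O4 breaks. As drawn, from left to right, this step is a [2,3]-sigmatropic rearrangement of a propargylic sulfenate to an allenyl sulfoxide.

The reactant is an open chain with no ring. At one end stands an aldehyde group, whose carbon is joined to a methylene group, and that methylene group is bonded to sulfur S8. As drawn, S8 has two neighbours, this carbon and oxygen O4, each held by a single bond. O4 is singly bonded to C1, a methylene carbon with two hydrogens. C1 is bonded to C7, and C7 is triply bonded to C9, the far end of the chain, which bears one hydrogen. The reacting atoms therefore run S8, O4, C1, C7, C9 along the chain, and S8 and C9, the two ends of that run, are the pair that has to join. At the saddle point these atoms form a ring of five atoms.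

What is new in the product is an allene unit and a sulfur-oxygen double bond. C7-C1 rises to a double bond, and C9-C7, triple in the reactant, is a double bond in the product. C1 is now a methylene end, C7 bears no hydrogen, and C9 bears one hydrogen and sulfur. O4-S8 rises to a double bond, so O4 is bonded to sulfur alone. S8 now bears O4, C9 and the methylene group of the aldehyde side, and it is drawn as a stereocentre with one defined configuration. The aldehyde group and its methylene group take part in none of these bond changes.

Counted from the reactant at its lowest located minimum: electronic energies, gas phase, geometries from B3LYP-D3(BJ)/def2-SVP throughout. At B3LYP/def2-SVP this step's barrier is 25.9 kcal/mol, at B3LYP-D3(BJ)/def2-SVP 23.3 kcal/mol: a move by -2.6 kcal/mol. Its class, 65 steps computed alike, has a median of -2.3 kcal/mol for that change, with eight of ten from -4.0 kcal/mol to -0.8 kcal/mol: this step lies inside that span. Add the class's median to a barrier at B3LYP/def2-SVP: in eight of ten or more of these steps the sum lay within 1.7 kcal/mol of the barrier at B3LYP-D3(BJ)/def2-SVP; on a next step of the class allow for as much. On this step itself 25.9 kcal/mol with the median added gives 23.6 kcal/mol, 0.3 kcal/mol from the 23.3 kcal/mol at B3LYP-D3(BJ)/def2-SVP: within that allowance; without the median added the miss is 2.6 kcal/mol; this step is itself among the 65 steps counted.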